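The groups on the reacting atoms can be read straight off `C/[N:8]=[C:2](\C)[O:6][c:5]1cccc(-c2ccco2)c1>>C[N:8]([C:2](C)=[O:6])[c:5]1cccc(-c2ccco2)c1`. N8 carries a methyl group and a double bond to C2. C2 carries a second methyl group and a single bond to O6. O6 leads on to C5, a carbon of a six-membered benzene ring. Both ring carbons next to C5 bear hydrogen. A furan ring stands meta to C5: a five-membered ring with one oxygen, attached through the carbon next to that oxygen. The furan ring is the only substituent on the benzene ring apart from O6. The starting material is an aryl imidate, with nitrogen and oxygen both on C2 and the aryl group on the oxygen end. The whole aryl group shifts from oxygen to nitrogen: C5-O6 breaks and C5-N8 forms. Across the atoms between them, O6-C2 rises to a double bond and C2-N8 drops to a single bond. The product is an amide, in which N8 bears three carbons, C5 among them, and O6 bears C2 alone.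

A card (the numbers of one class's reactions, counted together) of this reaction's class rests on 36 reactions that we have computed ourselves; each is, as drawn, a Chapman rearrangement; all of them start from an aryl or pyridin-2-yl N-methylimidate, a phenyl acetimidate with an aryl or furyl group on nitrogen, or phenyl N-(3-methoxyphenyl)formimidate, with a second aromatic ring on the imidoyl carbon, on the ring that shifts or on nitrogen. All energies here are electronic, at ωB97M-V/def2-TZVP//B3LYP-D3(BJ)/def2-SVP in the gas phase, and a barrier is measured from the minimum at the reactant end of the path. Eight of ten barriers of the card lie between 39.4 kcal/mol and 44.5 kcal/mol; the median is 41.0 kcal/mol. With each member left out in turn, the median of the others misses its barrier by 1.8 kcal/mol on the mean and comes within two kcal/mol for 53% of them. Estimated from the other members alone, this reaction's barrier is 41.2 kcal/mol. Computed for this reaction itself, the barrier is 40.8 kcal/mol. The range of eight in ten of the card's barriers has this one inside it. Estimate and calculation lie 0.4 kcal/mol apart, the estimate too high; on the mean the card errs by 1.8 kcal/mol, so this miss is the smaller. At the saddle point, for C5-N8 eight of ten of the card's reactions have 1.81 Å to 1.89 Å, the card estimates 1.84 Å, and the calculation gives 1.82 Å; for C5-O6 eight of ten of the card's reactions have 1.69 Å to 1.79 Å, the card estimates 1.71 Å, and the calculation gives 1.70 Å.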